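`C1CC1/[CH:2]=[S+:8]/[O-:9].C[C:6]#[C:3]Br`

A cyclopropyl group sits on C2, the carbon of the carbon-sulfur double bond in `C1CC1/[CH:2]=[S+:8]/[O-:9]`, and one hydrogen completes that carbon. Next to C2 stands S8, which bears a positive formal charge, and S8 carries O9, which bears a negative one. The other molecule, `C[C:6]#[C:3]Br`, is an alkyne: a methyl group sits on C6, a bromine sits on C3, and the triple bond joins these two carbons. The reaction as drawn is `C1CC1/[CH:2]=[S+:8]/[O-:9].C[C:6]#[C:3]Br>>C[C:6]1=[C:3](Br)[C@@H:2](C2CC2)[S:8][O:9]1`.

The three atoms C2, S8 and O9 make a chain with two ends, and the alkyne offers two carbons to meet them. The drawing pairs them: C2-C3 forms, so C2 is joined to the carbon with the bromine, and O9-C6 forms, so O9 is joined to the carbon with the methyl group. In the same step C2-S8 drops to a single bond and C3-C6 drops to a double bond. Nothing leaves: every atom of the two reactants is found in `C[C:6]1=[C:3](Br)[C@@H:2](C2CC2)[S:8][O:9]1`, a ring of five atoms that runs C6, C3, C2, S8, O9 and back to C6. As drawn, S8 and O9 bear no formal charge there, and C2 has become a stereocentre carrying hydrogen, the cyclopropyl group, S8 and C3. The three-membered ring of the cyclopropyl group appears unchanged on both sides, and the methyl group and the bromine remain on the double bond of the new ring. At the transition state of this step the reacting atoms form a ring of five atoms. What the structures leave open is the height of that saddle point.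

Energies are electronic, at B3LYP-D3(BJ)/def2-SVP; the barrier is counted from the complex of the two partners; each number in a solvent rests on single points at the gas-phase geometries and is set against the gas phase; 0.5 kcal/mol or less counts as about the same. For this step the calculation finds a barrier of 17.8 kcal/mol in the gas phase. In the conductor-like model acetonitrile raises the barrier by 1.1 kcal/mol and toluene raises it by 0.6 kcal/mol. In SMD acetonitrile raises the barrier by 0.5 kcal/mol and toluene raises it by 0.2 kcal/mol: both count as about the same as in the gas phase. For acetonitrile SMD leaves the barrier 0.6 kcal/mol below the conductor-like model's, the larger of the two gaps between the models. Charges are IAO charges. The labelled atoms are C2, S8 and O9 of the chain and C3 and C6 of the alkyne, and at them C2-C3 and O9-C6 form, C2-S8 drops to a single bond and C3-C6 drops to a double bond. At the transition state the labelled atoms bear 0.30 e less charge, signs aside, than at the reactant end of the path. Take 100 steps computed alike whose labelled atoms bear over 0.10 e less charge, signs aside, at the transition state: acetonitrile in the conductor-like model lowers the barrier in 30 of them, leaves it about the same in 35 and raises it in 35; this step is among the 35 with the higher barrier; in SMD acetonitrile leaves this step's barrier about the same. B3LYP-D3(BJ)/def2-SVP puts this step's gas-phase barrier too low: on the same geometries ωB97M-V/def2-TZVP gives 24.8 kcal/mol.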